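`FC(F)(F)[C:7]([CH:2]=[CH2:3])=[O:1].CCO[CH:6]=[CH2:8]`

I begin with the bonds. C3-C8 forms. O1-C6 forms. Those are the two new bonds, and nothing is marked as breaking. I write the whole change out as `FC(F)(F)[C:7]([CH:2]=[CH2:3])=[O:1].CCO[CH:6]=[CH2:8]>>CCO[C@@H:6]1[O:1][C:7](C(F)(F)F)=[CH:2][CH2:3][CH2:8]1`.

Now the partners. One is `FC(F)(F)[C:7]([CH:2]=[CH2:3])=[O:1]`. In it C7 carries the trifluoromethyl group and the oxygen O1, and C7 is joined to C2, which is joined to the methylene end C3. The other is `CCO[CH:6]=[CH2:8]`. Here C6 carries the ethoxy group and C8 is the methylene end.

I go through the remaining bonds as drawn. C3-C2 drops to a single bond. C7-O1 drops to a single bond. C8-C6 drops to a single bond. C2-C7 rises to a double bond. I commit to that bookkeeping and move on.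

The product is `CCO[C@@H:6]1[O:1][C:7](C(F)(F)F)=[CH:2][CH2:3][CH2:8]1`. I trace its ring: O1, C7, C2, C3, C8, C6, and back to O1. The ethoxy group stays on C6, next to the ring oxygen.

At the saddle point the reacting atoms form a ring of six atoms, and the shape is exo. The geometry of that saddle point, and of the minima on both sides, was optimised at B3LYP-D3(BJ)/def2-SVP in the gas phase. Every other level is a single point on those structures.

What is open? How high is the barrier at the geometry's own level? What does each of the other levels give for it? What does each give for the reaction energy?

I need a convention before any energy: energies are given in electronic energy at B3LYP-D3(BJ)/def2-SVP in the gas phase, unless something else is named, and a barrier is counted from the separated molecules.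

Barriers come next in my working. I find that keeping the structures of the saddle point and of the minima on both sides as B3LYP-D3(BJ)/def2-SVP gave them, the barrier in electronic energy above the separated molecules in the gas phase is 5.3 kcal/mol at B3LYP-D3(BJ)/def2-SVP, 10.3 kcal/mol at M06-2X/6-311+G(d,p), 4.1 kcal/mol at PBE0-D3(BJ)/def2-SVP, 9.8 kcal/mol at ωB97X-D/def2-SVP and 12.9 kcal/mol at ωB97X-D/def2-TZVP.

Next the reaction energies, in the same order of levels. The geometry's own level yields a reaction energy of -40.2 kcal/mol in electronic energy between the separate, relaxed molecules of the two sides at B3LYP-D3(BJ)/def2-SVP in the gas phase. Then comes a reaction energy of -41.1 kcal/mol in electronic energy between the separate, relaxed molecules of the two sides at M06-2X/6-311+G(d,p)//B3LYP-D3(BJ)/def2-SVP in the gas phase. The next entry is a reaction energy of -49.1 kcal/mol in electronic energy between the separate, relaxed molecules of the two sides at PBE0-D3(BJ)/def2-SVP//B3LYP-D3(BJ)/def2-SVP in the gas phase. After that I note a reaction energy of -45.1 kcal/mol in electronic energy between the separate, relaxed molecules of the two sides at ωB97X-D/def2-SVP//B3LYP-D3(BJ)/def2-SVP in the gas phase. The list closes with a reaction energy of -37.6 kcal/mol in electronic energy between the separate, relaxed molecules of the two sides at ωB97X-D/def2-TZVP//B3LYP-D3(BJ)/def2-SVP in the gas phase.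

Now the shifts of the barrier, one level at a time. Set against B3LYP-D3(BJ)/def2-SVP, M06-2X/6-311+G(d,p)//B3LYP-D3(BJ)/def2-SVP raises the barrier, counted from the separated molecules, by 5.0 kcal/mol, both in electronic energy in the gas phase. Set against B3LYP-D3(BJ)/def2-SVP, PBE0-D3(BJ)/def2-SVP//B3LYP-D3(BJ)/def2-SVP lowers the barrier, counted from the separated molecules, by 1.2 kcal/mol, both in electronic energy in the gas phase. Set against B3LYP-D3(BJ)/def2-SVP, ωB97X-D/def2-SVP//B3LYP-D3(BJ)/def2-SVP raises the barrier, counted from the separated molecules, by 4.5 kcal/mol, both in electronic energy in the gas phase. Set against B3LYP-D3(BJ)/def2-SVP, ωB97X-D/def2-TZVP//B3LYP-D3(BJ)/def2-SVP raises the barrier, counted from the separated molecules, by 7.6 kcal/mol, both in electronic energy in the gas phase.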